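`[H]/N=[CH:2]\[O:5][CH:4](C)N`

Q: Which bonds have to be made and broken at C2, C4, O5 and H4 in `[H]/N=[CH:2]\[O:5][CH:4](C)N>>C[C:4](N)=[O:5].N=[CH2:2]`, and what barrier does the calculation give for that step?

A: A carbon-hydrogen bond forms, a carbon-hydrogen bond breaks, a carbon-oxygen bond breaks and a carbon-oxygen single bond becomes a double bond: this step and the other members of its class, steps that start from one molecule, taken from two public data sets and computed anew, share this pattern of bonds. For the class it counts which bonds change and which of them share an atom, nothing else in the molecule; no member has more than 9 non-hydrogen atoms. C2-H4 has to form, C4-H4 and C2-O5 have to break, and C4-O5 rises to a double bond. H4 passes from C4 to C2, the two carbons that O5 joins in the reactant. That reactant, `[H]/N=[CH:2]\[O:5][CH:4](C)N`, is one open-chain molecule. C2 carries one hydrogen of its own and a double bond to a nitrogen that bears one hydrogen. C4 carries H4, a methyl group, an amino group and O5, which makes four different groups on that carbon. At the saddle point the reacting atoms C2, O5, C4 and H4 form a ring of four atoms. O5 is the sole link between the two carbon ends, so the loss of C2-O5 gives two molecules. The new molecules are acetamide, `C[C:4](N)=[O:5]`, where C4 bears the carbonyl oxygen O5 beside its methyl and amino groups, and methanimine, `[CH2:2]=N`, where C2 bears two hydrogens, the former H4 among them. Electronic energies in the gas phase, barriers from the minimum at the reactant end of the path; both levels on geometries from B3LYP-D3(BJ)/def2-SVP. At M06-2X/def2-TZVP this step's barrier is 69.5 kcal/mol, at ωB97M-V/def2-TZVP 68.7 kcal/mol: a move by -0.8 kcal/mol. Over 64 steps of the class, computed alike, that change has a median of -2.3 kcal/mol; its middle eight tenths run from -2.9 kcal/mol to -1.5 kcal/mol: this step lies over the upper end of that span. The barrier at ωB97M-V/def2-TZVP of a next step computed alike is estimated by its barrier at M06-2X/def2-TZVP with the class's median added, give or take 0.8 kcal/mol: it held in eight of ten or more of these steps. With nothing added this step's barriers at M06-2X/def2-TZVP and at ωB97M-V/def2-TZVP lie 0.8 kcal/mol apart; with the median added the sum reads 67.2 kcal/mol and misses by 1.5 kcal/mol: outside the allowance; for this one step adding the median widens the miss. This step is one of the 64 steps counted.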